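`COC(=O)[c:13]1[cH:2][cH:7][cH:1][c:12]([O:3][CH2:9][CH:10]=[CH2:11])[cH:5]1>>COC(=O)[C:13]1=[CH:5][C:12](=[O:3])[C@@H:1]([CH2:11][CH:10]=[CH2:9])[CH:7]=[CH:2]1`

As drawn, the reactant is a benzene ring that carries an allyl ether group and, meta to it, a methyl ester group. The product is a cyclohexadienone with the allyl group on a ring carbon next to the new ketone. One bond forms, C1-C11. One bond breaks, O3-C9. The allyl double bond changes place and the ring keeps two double bonds.

Reactant end of the path, transition state, product end: in that order, the Wiberg orders (IAO basis, at B3LYP-D3(BJ)/def2-SVP) of the bonds that change: C1-C11 0.00, 0.38, 0.94; O3-C9 0.94, 0.29, 0.01; C12-O3 1.06, 1.45, 1.80; C9-C10 1.02, 1.52, 1.96; C1-C12 1.34, 1.17, 0.96; C10-C11 1.97, 1.41, 1.04; C1-C7 1.46, 1.25, 1.03; C12-C5 1.38, 1.19, 1.07; C7-C2 1.42, 1.60, 1.82; C13-C5 1.37, 1.54, 1.68.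

O3-C9 joins the ether oxygen to the methylene carbon of the allyl group, and C1-C11 joins the terminal alkene carbon to a ring carbon beside the one that bears the oxygen. In the calculation, among the bonds that form or break the one furthest along at the transition state is O3-C9, which breaks, at 70% of its change in bond order; the one least far along is C1-C11, which forms, at 41%.

Again reactant end, transition state, product end of the path: the labelled atoms' IAO charges, at B3LYP-D3(BJ)/def2-SVP, in e: C1 -0.16, -0.15, -0.16; C12 0.20, 0.27, 0.35; O3 -0.33, -0.44, -0.40; C9 -0.04, -0.15, -0.28; C10 -0.14, -0.16, -0.11; C11 -0.28, -0.20, -0.22; C7 -0.13, -0.13, -0.11; C2 -0.14, -0.14, -0.16; C13 -0.05, -0.05, -0.02; C5 -0.19, -0.16, -0.16.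

O3 is the ether oxygen of the reactant and the ketone oxygen of the product. C9 is the allyl methylene carbon bonded to it, which ends as the terminal alkene carbon of the product. On the computed path, among the labelled atoms O3 and C9 have become more negative on the way to the transition state, by 0.11 e and 0.11 e, more than any other.

Of the whole shift in charge on the labelled atoms about half lies before the transition state.

Reactant end of the path, transition state, product end: in that order, the sum of the Wiberg orders of the changing bonds that end at one atom: O3 (O3-C9 and C12-O3): 2.00, 1.74, 1.81, the transition state's neither the lowest nor the highest of the three by as much as 0.10; C9 (O3-C9 and C9-C10): 1.96, 1.81, 1.97, the transition state's the lowest of the three.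

With six of the labelled atoms in a chair ring at the transition state, and the ester group left as drawn on C13, the calculation finds a barrier in electronic energy above the reactant at its lowest located minimum at ωB97M-V/def2-TZVP//B3LYP-D3(BJ)/def2-SVP in the gas phase that comes to 41.1 kcal/mol.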